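Question: for the step `C[C:3](C)([C:1]#[CH:7])[O:5][S@@:4](=O)c1ccc(Br)cc1>>C[C:3](C)=[C:1]=[CH:7][S:4](=O)(c1ccc(Br)cc1)=[O:5]`, which bonds change between which atoms, what is its barrier in two calculations on one set of geometries, and where does the step stand among those of its class?

C7-S4 has to be made and C3-O5 has to be broken. The step drawn here, read from left to right, is a [2,3] rearrangement of a propargyl sulfinate to an allenyl sulfone.

The reactant `[CH:7]#[C:1][C:3](C)(C)[O:5][S@@:4](=O)c1ccc(Br)cc1` has its sulfur, S4, as a stereocentre as drawn. S4 bears a lone pair, a doubly bonded oxygen, a benzene ring with a bromine atom para to sulfur, and the singly bonded O5. O5 links S4 to C3, a saturated carbon that carries two methyl groups and the alkyne carbon C1. C1 is triply bonded to C7, the terminal alkyne carbon, and C7 bears one hydrogen. The new bond C7-S4 joins this terminal carbon to sulfur, while the loss of C3-O5 leaves O5 bonded to S4 alone. At the saddle point the reacting atoms S4, O5, C3, C1 and C7 form a ring of five atoms.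

In the product `C[C:3](C)=[C:1]=[CH:7][S:4](=O)(=[O:5])c1ccc(Br)cc1`, C1-C3 rises to a double bond, C7-C1 drops from a triple to a double bond, and O5-S4 rises to a double bond. C1 now stands between two double bonds as the central atom of an allene, with C3 bearing the two methyl groups and C7 bearing its hydrogen and S4. S4 now bears two doubly bonded oxygens, the bromine-carrying ring and C7, and as drawn it is a stereocentre no longer.

Geometries from B3LYP-D3(BJ)/def2-SVP; on them electronic energies in the gas phase, barriers from the reactant at its lowest located minimum. This step's barrier is 30.0 kcal/mol at B3LYP-D3(BJ)/def2-SVP and 23.6 kcal/mol at B3LYP-D3(BJ)/def2-TZVP: it moves by -6.4 kcal/mol. In its class the 85 steps computed alike have a median move of -6.2 kcal/mol; eight of ten of those steps lie between -7.2 kcal/mol and -5.6 kcal/mol: this step lies inside that span. The barrier at B3LYP-D3(BJ)/def2-TZVP of a next step computed alike is estimated by its barrier at B3LYP-D3(BJ)/def2-SVP with the class's median added, give or take 1.0 kcal/mol: among the steps counted the allowance covered eight of ten or more. Left as they are, this step's two barriers are 6.4 kcal/mol apart; the sum comes to 23.8 kcal/mol with the median, 0.2 kcal/mol away: within the allowance. This step is itself among the 85 steps counted.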